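Start with the two furans as drawn. `Cl[c:7]1[cH:2][cH:3][cH:5]o1` has a chlorine on C7, and `CC[c:7]1[cH:2][cH:3][cH:5]o1` has an ethyl group on that same carbon. The other ring carbon next to oxygen, C5, carries only hydrogen. The partner in both reactions is `N#C/[CH:4]=[CH:1]/Cl`, with the cyano group on C4 and a chlorine on C1. Two bonds form: C7-C1 and C5-C4. The changed group sits right on an atom that gains a bond. Meanwhile C2-C3 rises to a double bond, while C7-C2, C3-C5 and C1-C4 each drop to a single bond.

From the structures alone, one would expect the furan to give up electron density to the alkene as the new bonds form. The forecaster reasoned that positive character would gather at C7. It reasoned that the ethyl group should stabilise that character and ease the transfer of electrons. The forecaster thought that chlorine would pull electron density out of the ring. The forecaster judged that the lone pairs of chlorine would give back too little to make up for this. The forecaster concluded that the ethyl member would have the lower barrier and put a figure on the gap.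

Energies are given in electronic energy at ωB97M-V/def2-TZVP//B3LYP-D3(BJ)/def2-SVP in the gas phase, unless something else is named, and a barrier is counted from the separated molecules. On the ranking of the two members: the blind forecast that the ethyl member would have the lower barrier holds: the barrier in electronic energy above the separated molecules at ωB97M-V/def2-TZVP//B3LYP-D3(BJ)/def2-SVP in the gas phase for the ethyl member, 19.5 kcal/mol, is lower than that for the chloro member, 21.0 kcal/mol. The blind forecast of 1.5 kcal/mol for the gap by which the ethyl member would lie below the other, both barriers taken in electronic energy above the separated molecules at ωB97M-V/def2-TZVP//B3LYP-D3(BJ)/def2-SVP in the gas phase, came out exactly right, which counts as a hit. Swapping the ethyl group for the chlorine on C7, the barrier in electronic energy above the separated molecules at ωB97M-V/def2-TZVP//B3LYP-D3(BJ)/def2-SVP in the gas phase of the chloro member lies 1.5 kcal/mol above that of the ethyl member.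

Now to the transition states themselves. Each member's transition state is endo, with the reacting atoms in a ring of six atoms. Bond orders are Wiberg bond orders in the IAO basis and charges are IAO charges, at B3LYP-D3(BJ)/def2-SVP. The group stands on C7. That carbon is the place to look at now: the charge on C7 at the transition state of the ethyl member, 0.21 e, is more positive than that at the transition state of the chloro member, 0.16 e.

Then come the two new bonds, C7-C1 at the substituted end and C5-C4 at the other, and the remaining reacting carbons: the two members are about the same in the share of its change in bond order that C7-C1 has made, the share of its change in bond order that C5-C4 has made, the charge on C5, the charge on C1 and the charge on C4, all at the transition state. Along the path, the transition state is central in both members.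

Both reactions end at oxygen-bridged adducts, `N#C[C@@H]1[C@@H](Cl)[C@]2(Cl)C=C[C@H]1O2` from the chloro member and `CC[C@]12C=C[C@H](O1)[C@@H](C#N)[C@@H]2Cl` from the ethyl member. Going from the starting pair to these adducts, the reaction energy in electronic energy between the separate, relaxed molecules of the two sides at ωB97M-V/def2-TZVP//B3LYP-D3(BJ)/def2-SVP in the gas phase for the ethyl member, -15.7 kcal/mol, and that for the chloro member, -15.3 kcal/mol, are about the same.

One further pair of barriers closes the comparison: the barrier in electronic energy above the separated molecules at B3LYP-D3(BJ)/def2-SVP in the gas phase for the ethyl member, 16.2 kcal/mol, is lower than that for the chloro member, 18.0 kcal/mol.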